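`n1c2[c:1]([c:8]([n:6]cc2)-[n:3]2[c:7]([N+:4]([O-])=O)cn[c:5]2[CH3:2])ccc1O` is case A, and we start at its hydroxyl group, walk through the fused pair of six-membered rings to C8, and cross N3-C8 into a five-membered ring. Of the four atoms beside the axis of case A, C1 belongs to a fused ring, N6 is bare, C5 bears a methyl group and C7 bears a nitro group. Every number on our board has one origin. Behind energies and structures stands a neural network potential, OrbMol v2.

Next we draw `CN(c1[n:10][c:11]([c:13]([N+:14](=O)[O-])cn1)-[n:12]1[cH:16]cn[c:9]1[CH3:15])Cc1ccccc1`, case B, and start at the benzyl group on the amine nitrogen, pass into a six-membered ring with two ring nitrogens, and reach C11, where N12-C11 leads out to a five-membered ring. Next to the axis of case B, C13 bears a nitro group, N10 is bare, C9 bears a methyl group and C16 bears a hydrogen.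

Then comes `O(C(=[O:21])[c:17]1c(c([n:25][n:19]1-[c:22]1[c:18]([N+:23](=O)[O-])ccc[cH:20]1)C#N)N)C`, case C. We enter at the methoxy end of the ester, step onto the five-membered ring, which also carries an amino group and a cyano group, and arrive at N19, where N19-C22 takes us to a benzene ring. Around N19-C22 of case C, C17 bears an acyl carbon, N25 is bare, C18 bears a nitro group and C20 bears a hydrogen.

We now look along all three axes together. Each one runs from a nitrogen of a five-membered ring to a carbon of a six-membered ring, and each drawing carries one nitro group on a ring carbon flanking its axis. Each shows a turn around the bond between two aromatic rings, through the flat form. How do the three barriers rank?

We take the drawings in turn and follow the marker across the top. Going through the plane brings C5 of case A past N6 and C7 past C1. In the form it leaves the angle between the two ring planes of case A is about 75°, at the transition state 19°, in the form it reaches about 75°. H2 is a hydrogen of the methyl group. At the saddle point, where C5 of case A meets N6, H2···N6 is down to 2.52 Å. A turn about C7-N4 of case A comes with the motion.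

The second drawing gets the same walk. Going through the plane brings C9 of case B past N10 and C16 past C13. The twist of one ring against the other of case B is about 40° in the form it leaves, 12° at the saddle point and about 35° in the form it reaches. H15 is again a methyl hydrogen. Where C9 of case B passes N10, the nearest approach is H15···N10 at 2.61 Å. A turn about C13-N14 of case B comes with the motion.

The third drawing completes the set. In the flat form of case C C17 lines up with C20, and N25 with C18. The angle between the two ring planes of case C reads 8° in the transition structure, against about 80° in the form it leaves and about 75° in the form it reaches. O21 is the carbonyl oxygen of the ester, and H20 sits on the benzene ring. On the edge where C17 of case C faces C20, the closest contact at the saddle point is O21···H20 at 1.98 Å. A turn about C18-N23 of case C comes with the motion.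

With the walk done, we turn to the energies. The measure is gas-phase electronic energy, from the starting form. The board now takes a climb of 5.0 kcal/mol to the saddle point for case B. Each barrier comes from one starting conformer only. Beneath it we write a 12.1 kcal/mol barrier for case C, and the last entry is a saddle point 24.8 kcal/mol above the start for case A. Counted from the start, the final form of case B is 1.5 kcal/mol higher. The end minus the start of case A comes to 0.0 kcal/mol, and the two count as level, and the end of case C lies at 0.4 kcal/mol against the start, which counts as level. We now read down the column. The barriers rise in the order case B, case C, case A.

We underline that line and recall the pedigree of our numbers. The potential aims to copy ωB97M-V in def2-TZVPD. We step back and look at the three drawings side by side. These are different molecules, so a gap in barrier need not come from the axis alone. One last note goes in the corner of the board. A single saddle point was located per molecule, and others may exist.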